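Start with what you can read off the reactant, `O=[c:5]1[o:8][c:4](-c2ncco2)[n:2][s:7]1`. What sits on C4? An oxazole ring, joined to C4 through the carbon that stands between its own oxygen and its own nitrogen. C4 has two further neighbours, O8 and N2. What sits on C5? A carbonyl oxygen outside the ring, and C5 has O8 and S7 as its neighbours inside the ring. And N2 and S7? They carry no substituent at all: N2 is bonded to C4 and S7 alone, and S7 to N2 and C5 alone. Walk round the ring and you count five atoms: C5, O8, C4, N2, S7.

Now look across the arrow. One product is `O=[C:5]=[O:8]`, and the other is `c1coc([C:4]#[N+:2][S-:7])n1`. The step drawn here, read from left to right, is a loss of carbon dioxide from a 1,3,4-oxathiazol-2-one to a nitrile sulfide.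

Which bonds have to go? Compare the two sides atom by atom. O8 starts between C5 and C4 and ends on C5 alone, so C4-O8 breaks. S7 starts between N2 and C5 and ends on N2 alone, so S7-C5 breaks. That makes two bonds that break, both of them ring bonds of the reactant, and you will find none that forms between atoms that were apart.

What becomes of the atoms that these two breaks set free? C5 keeps its carbonyl oxygen and O8, and C5-O8 rises to a double bond, which gives you carbon dioxide. C4 keeps its oxazole ring and N2, and C4-N2 is drawn as a triple bond in the product. N2 and S7 stay bonded to each other, with a formal plus charge drawn on N2 and a formal minus charge drawn on S7. And the oxazole ring? It stands on C4 on both sides of the arrow, and none of its bonds changes as drawn. So one molecule becomes two: C5 leaves with its two oxygens, and C4, N2 and S7 remain as a chain on the oxazole ring.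

How far a bond has come means the share that it has made of its change in Wiberg bond order between the path's two ends; energies are electronic, at B3LYP-D3(BJ)/def2-SVP, in the gas phase, counted from the minimum at the reactant end of the path. The barrier comes to 36.4 kcal/mol, the reaction energy to +7.9 kcal/mol. The saddle point in numbers: C4-O8 1.99 Å (bond order 0.30) and S7-C5 2.25 Å (bond order 0.49). 62%: so far, on the mean, the two breaking bonds have come at the saddle point; over 201 steps of the class, computed alike, the median is 62%, and the middle eight tenths run from 61% to 63%: this step lies at that median. These steps split at their median reaction energy, +8.4 kcal/mol: the less uphill half has its saddle points at a median of 62%, the other half at 62%: within a point of each other: in this class the two halves do not part; this step is of the less uphill half. Three classes, computed alike and ordered by their median reaction energies, each with that median and, behind it, the median of how far the bonds have come at its saddle points: a 1,3-dipolar cycloaddition of a nitrile oxide to a thiocarbonyl group, 64 steps: -35.4 kcal/mol, 23%; a 1,3-dipolar cycloaddition of an azimine to an alkene, 202 steps: -29.3 kcal/mol, 39%; this step's class, 201 steps: +8.4 kcal/mol, 62%. Over the steps of this step's class the bond in C4-O8's place is the further along at the saddle point in 100 of every 100, the one in S7-C5's place in 0; in 0 the two are level or no call can be made; in this step C4-O8 is the further along. In this step's class the bonds have come within one point of the class's median in eight of ten or more of the steps: so much to allow for on a next step of the class. On the same geometries the more reliable ωB97M-V/def2-TZVP gives this step a barrier of 44.8 kcal/mol and a reaction energy of +18.1 kcal/mol. At ωB97M-V/def2-TZVP the median reaction energy for this step's class would be about +17 kcal/mol in place of +8.4 kcal/mol. At ωB97M-V/def2-TZVP the median reaction energy for the 1,3-dipolar cycloaddition of a nitrile oxide to a thiocarbonyl group would be about -45 kcal/mol in place of -35.4 kcal/mol.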